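How much can a group on the far side of an ester oxygen change the barrier when `C#[N+][O-]` adds across the carbon-carbon double bond of an acrylate ester?

Let us start with what sits on the reacting atoms. In `[CH:3]#[N+:1][O-:8]` the carbon C3 carries one hydrogen and is joined to N1, and N1 carries O8. In the isopropyl partner `CC(C)OC(=O)[CH:6]=[CH2:4]` the alkene end C4 is a bare methylene, while C6 carries one hydrogen and the ester group. The whole step, drawn for that member, is `[CH:3]#[N+:1][O-:8].CC(C)OC(=O)[CH:6]=[CH2:4]>>CC(C)OC(=O)[C@H:6]1[O:8][N:1]=[CH:3][CH2:4]1`. In every member C3-C4 forms, O8-C6 forms, and the reacting atoms make a ring of five atoms at the transition state. C4-C6 drops to a single bond, and C3-N1 is drawn triple in the reactant and double in the product.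

What differs lies outside that ring. C6 bears the carbonyl carbon, that carbon bears the ester oxygen, and the ester oxygen bears the group that changes. Four partners carry it: isopropyl in `C=CC(=O)OC(C)C`, allyl in `C=CCOC(=O)C=C`, cyanomethyl in `C=CC(=O)OCC#N` and phenyl in `C=CC(=O)Oc1ccccc1`. As drawn, they fall into two sorts. In the isopropyl, allyl and cyanomethyl esters the ester oxygen is bonded to a saturated carbon, and in the phenyl ester it is bonded to a carbon of a six-membered ring. Within the first sort, the isopropyl group has two methyl groups on that carbon, whereas the allyl and cyanomethyl groups share a methylene there, capped by a carbon-carbon double bond in one and a cyano group in the other.

From these structures alone, what should the group do? The forecaster reasoned that the group could act only through how strongly the ester oxygen feeds density into the carbonyl. It reasoned that a withdrawing group should make the alkene a better partner for the dipole and lower the barrier, and that a donating group should raise it. The forecaster expected that the cyanomethyl ester would have the lowest barrier because its cyano group should pull density through the methylene. The phenyl ester should come next since its ring would draw the oxygen lone pair into its own conjugation. The allyl ester would behave as a plain primary alkyl ester and should take third place. The forecaster thought that the isopropyl group would release the most density and give the highest barrier of the four.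

Now to the energies. Barriers are counted from the separated molecules; unless something else is named they are given in electronic energy, in the gas phase, at ωB97M-V/def2-TZVP//B3LYP-D3(BJ)/def2-SVP. On the four barriers, the blind forecast that the barriers would rise in the order the cyanomethyl member, the phenyl member, the allyl member and the isopropyl member stays open: the calculation does not settle it: in rising order of the barrier in electronic energy above the separated molecules at ωB97M-V/def2-TZVP//B3LYP-D3(BJ)/def2-SVP in the gas phase: the phenyl member, 10.6 kcal/mol, and the cyanomethyl member, 10.8 kcal/mol, and the isopropyl member, 11.3 kcal/mol, and the allyl member, 11.6 kcal/mol, about the same. Across the members, the calculation gives a range of 1.0 kcal/mol between the lowest and the highest value of the barrier in electronic energy above the separated molecules at ωB97M-V/def2-TZVP//B3LYP-D3(BJ)/def2-SVP in the gas phase in the series.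

Does the reaction energy go along with the barrier? The calculation arrives at a reaction energy for the isopropyl member of -46.6 kcal/mol in electronic energy between the separate, relaxed molecules of the two sides at ωB97M-V/def2-TZVP//B3LYP-D3(BJ)/def2-SVP in the gas phase. Next comes a reaction energy for the allyl member of -46.9 kcal/mol in electronic energy between the separate, relaxed molecules of the two sides at ωB97M-V/def2-TZVP//B3LYP-D3(BJ)/def2-SVP in the gas phase. Then stands a reaction energy for the cyanomethyl member of -45.8 kcal/mol in electronic energy between the separate, relaxed molecules of the two sides at ωB97M-V/def2-TZVP//B3LYP-D3(BJ)/def2-SVP in the gas phase. Beside these we have a reaction energy for the phenyl member of -46.4 kcal/mol in electronic energy between the separate, relaxed molecules of the two sides at ωB97M-V/def2-TZVP//B3LYP-D3(BJ)/def2-SVP in the gas phase.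

What about the geometry of the new carbon-carbon contact? The optimised structures show a C3-C4 distance of 2.15 Å at the transition state of the isopropyl member and a C3-C4 distance of 2.15 Å at the transition state of the allyl member. The remaining pair has a C3-C4 distance of 2.14 Å at the transition state of the cyanomethyl member and a C3-C4 distance of 2.14 Å at the transition state of the phenyl member.

How far have the two forming bonds come at that point? By bond order is meant the Wiberg bond order in the IAO basis, by charge the IAO charge, at B3LYP-D3(BJ)/def2-SVP. On average the two forming bonds stand at 26% of their change in bond order at the transition state of the isopropyl member, and on average the two forming bonds stand at 26% of their change in bond order at the transition state of the allyl member. On average the two forming bonds stand at 26% of their change in bond order at the transition state of the cyanomethyl member, and on average the two forming bonds stand at 26% of their change in bond order at the transition state of the phenyl member. The transition state is early in all four members.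

And how evenly do those two bonds change? Here the calculation has a synchronicity of 0.74 at the transition state of the isopropyl member and a synchronicity of 0.75 at the transition state of the allyl member. The remaining pair shows a synchronicity of 0.73 at the transition state of the cyanomethyl member and a synchronicity of 0.73 at the transition state of the phenyl member.

Last come the charges, one atom at a time, starting at the alkene end. The calculation places a charge of -0.26 e on C4 at the transition state of the isopropyl member beside a charge of -0.26 e on C4 at the transition state of the allyl member. The remaining pair carries a charge of -0.25 e on C4 at the transition state of the cyanomethyl member and a charge of -0.26 e on C4 at the transition state of the phenyl member. At the oxygen of the dipole, the computed structures have a charge of -0.29 e on O8 at the transition state of the isopropyl member and a charge of -0.29 e on O8 at the transition state of the allyl member. With them go a charge of -0.28 e on O8 at the transition state of the cyanomethyl member and a charge of -0.29 e on O8 at the transition state of the phenyl member.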